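Note to self on this step: `C([C@@H]1[C@@H](O)C[C@H](n2ccc(=O)[nH]c2=O)O1)[N:4](CCC[CH2:6][Br:3])C(c1ccccc1)c1ccccc1>>c1ccc(cc1)C([N+:4]1(CCC[CH2:6]1)C[C@H]1O[C@H](C[C@@H]1O)n1c(=O)[nH]c(cc1)=O)c1ccccc1.[Br-:3]`.

The forecaster's first thought on seeing these structures was that a neutral molecule would have to become a separated cation and anion, and that this charge separation should weigh on the barrier. What happens here is a displacement of bromide by an amine of the same chain, which closes a ring. Reading the drawing: N4 carries three carbon substituents in the reactant, among them the diphenylmethyl group and the chain that ends in C6 and Br3. N4-C6 forms and C6-Br3 breaks, and bromide leaves as `[Br-]`. In the product, N4 carries four carbon substituents and a positive charge, and it sits in a five-membered ring.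

The forecaster reasoned that closing so small a ring would freeze only a few rotors. The short tether should keep the approach of the nitrogen to C6 from being linear, at some cost. Pressing the substituents on N4 together should add to that cost. Against this, the forecaster judged the nitrogen a reasonably good nucleophile and bromide a good leaving group. The forecaster argued that the departing bromide might gain some relief from the hydrogens around the incipient ammonium centre. That relief should offset part of the charge penalty. From these effects the forecaster inferred one figure for the barrier.

For the transition state, the forecaster expected C6-Br3 to be stretched, since the charge separation should demand substantial bromide character. N4-C6 should be fairly advanced there, and it should remain clearly longer than the final bond.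

Geometries and energies were computed with OrbMol v2, which is a neural network potential. Barriers start from the minimum at the start of the path, as gas-phase free energy (low modes treated after Grimme, at 298 K and 1 atm), except where stated.

The calculation shows a barrier of 26.8 kcal/mol. The blind guess of 24.0 kcal/mol for the barrier proved 2.8 kcal/mol too low. The step as a whole carries a reaction energy of 3.4 kcal/mol, from start to end of the path, with the products still together as an ion pair. One starting conformer stands behind the barrier.

Now the breaking bond. The reactant has C6-Br3 measuring 1.96 Å at the start of the path, and the optimised saddle point shows C6-Br3 measuring 2.54 Å at the saddle. The guess of 2.60 Å for C6-Br3 was 0.06 Å too long.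

Next, bond orders. Bond orders are of Wiberg's kind, taken from GFN2-xTB. The transition state shows a C6-Br3 bond order of 0.51 in the transition structure and an N4-C6 bond order of 0.34.

Now the forming bond. The product has N4-C6 of length 1.53 Å at the path's end, and the saddle point has N4-C6 at 2.04 Å in the transition structure. The guess of 2.05 Å for N4-C6 was 0.01 Å too long. The potential was trained to match ωB97M-V with def2-TZVPD. The uphill reaction energy belongs to the gas phase. A polar solvent stabilises the ammonium and bromide ions, and there such a ring closure runs downhill.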